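`[O:6]=[CH2:2].[H]/N=[CH:5]/[CH:4](C)[NH:3]O`

C2-C5 and O6-H3 have to form, and C5-C4 and H3-N3 have to break, in the reaction as drawn: `[O:6]=[CH2:2].[H]/N=[CH:5]/[CH:4](C)[NH:3]O>>C/[CH:4]=[N:3]/O.[H]/N=[CH:5]/[CH2:2][OH:6]`. What changes in this step is this: a carbon-carbon bond forms, a hydrogen-oxygen bond forms, a carbon-carbon bond breaks, a hydrogen-nitrogen bond breaks, a carbon-nitrogen single bond becomes a double bond and a carbon-oxygen double bond becomes a single bond; the class of this step holds steps that start from two molecules, taken from a public data set and computed anew, that share one pattern of such changes with it. The sorting looks at the changing bonds and at which of them share an atom, at nothing beyond in the molecules; the members hold up to 10 non-hydrogen atoms.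

One partner is formaldehyde, `[CH2:2]=[O:6]`: C2 bears two hydrogens and a double bond to O6, and O6 bears nothing else. The other partner, `[H]/N=[CH:5]/[CH:4](C)[NH:3]O`, is a small open chain. Its centre, C4, bears a methyl group, a hydrogen, C5 and N3. C5 is an imine carbon, with one hydrogen of its own and a double bond to a nitrogen that carries a hydrogen. N3 is a hydroxylamine nitrogen, bonded to C4, to the oxygen of a hydroxyl group and to H3. In the step, C5-C4 breaks and C2-C5 forms, which moves the imine carbon from C4 onto the formaldehyde carbon. H3-N3 breaks and O6-H3 forms, while C4-N3 rises to a double bond and C2-O6 drops to a single bond. At the saddle point the reacting atoms C2, C5, C4, N3, H3 and O6 form a ring of six atoms. The products are the oxime `C/[CH:4]=[N:3]/O`, with its new double bond between C4 and N3, and `[H]/N=[CH:5]/[CH2:2][OH:6]`, where C2 now bears C5 and a hydroxyl group made of O6 and the former H3.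

Both barriers are electronic energies in the gas phase, counted from the separated molecules, on geometries from B3LYP-D3(BJ)/def2-SVP. The barrier of this step: 45.9 kcal/mol at B3LYP/def2-SVP; 40.9 kcal/mol at B3LYP-D3(BJ)/def2-SVP; the move, -5.0 kcal/mol. The 98 steps of its class computed alike show -7.1 kcal/mol in the median for that change, eight of ten between -8.4 kcal/mol and -5.4 kcal/mol: this step lies over the upper end of that span. A next step of this class computed alike: its barrier at B3LYP/def2-SVP plus the class's median, give or take 1.7 kcal/mol, is what to expect at B3LYP-D3(BJ)/def2-SVP: it held in eight of ten or more of these steps. With nothing added this step's barriers at B3LYP/def2-SVP and at B3LYP-D3(BJ)/def2-SVP lie 5.0 kcal/mol apart; the sum with the median, 38.8 kcal/mol, is 2.1 kcal/mol off, outside the allowance. This step is one of the 98 steps counted. This step's barrier is better taken from ωB97M-V/def2-TZVP, which on the same geometries gives 53.2 kcal/mol.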